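A: Which bonds have to be made and broken in `CCC[C:9]#[N+:5][CH-:2][C:8](C)=[CH2:3]>>CCC[C:9]1=[N:5][CH:2]=[C:8](C)[CH2:3]1`, starting with C9-C3?

B: The step drawn here, read from left to right, is a 1,5-electrocyclisation of a C-vinyl nitrile ylide. The one new bond is C9-C3, and no pair of bonded atoms comes apart. The reactant is an open chain. A propyl group stands on C9, and a triple bond joins C9 to N5, which bears a formal positive charge. A single bond joins N5 to C2, which carries one hydrogen and a formal negative charge. C2 is bonded to C8, which carries a methyl group, and a double bond joins C8 to C3, a methylene end with two hydrogens. The product is a neutral five-membered ring of C9, N5, C2, C8 and C3. C9-N5 is drawn double there, where the reactant has it triple. C2-C8 rises to a double bond. C8-C3 drops to a single bond.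

A reaction energy is the difference between the reactant and the product, each at its lowest located minimum; all energies are electronic energies in the gas phase; the geometries come from B3LYP-D3(BJ)/def2-SVP and stay the same at both levels. From M06-2X/def2-TZVP to ωB97M-V/def2-TZVP this step's reaction energy goes from -45.0 kcal/mol to -48.9 kcal/mol: the reaction energy shifts by -3.9 kcal/mol. In this class, with 145 steps counted, shifts run from -4.3 kcal/mol to -3.1 kcal/mol in eight cases of ten, with a median of -3.9 kcal/mol; among those counted, this step lies inside that span. As to a further step of the class, the class's rule gives that step's reaction energy at ωB97M-V/def2-TZVP as the one at M06-2X/def2-TZVP less 3.9 kcal/mol, allowing 0.8 kcal/mol, as far as that span reaches from the median; it is the shift's spread that the margin measures: how near either level comes to the true value is another matter. On this step -45.0 kcal/mol less 3.9 kcal/mol gives -48.9 kcal/mol, which is the value computed at ωB97M-V/def2-TZVP to the tenth; without the median shift the two values lie 3.9 kcal/mol apart.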